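Look at what the drawing gives you before any number. The two dienes are `CO[C:6]1=[CH:5][CH:2]=[CH:1]C1` and `C[C:6]1=[CH:5][CH:2]=[CH:1]C1`, and both meet the same partner, `[CH2:9]=[C:8](F)C=O`. Each diene is drawn as a ring of five carbon atoms. C6, one end of the diene, carries the group that differs: methoxy in one member, methyl in the other. C1 is the other end of the diene. On the partner, C8 bears the fluorine and the aldehyde group, and C9 is a bare methylene end.

Which bonds must change? C6-C9 forms and C1-C8 forms, so the reacting atoms close a ring of six atoms. C5-C2 rises to a double bond. C6-C5, C2-C1 and C9-C8 each drops to a single bond. The transition state is endo in both members, with the aldehyde's carbonyl group s-cis to the reacting C9-C8 double bond. So where does the change sit? Directly on C6, an atom that gains a bond.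

What might you expect from that alone? The forecaster thought that a methoxy group would donate much better than a methyl group. It reasoned that the lone pair would raise the diene's occupied frontier level and narrow the gap to the electron-poor partner. The forecaster judged that joining C6 to the methylene end would be an imperfect match, and that this would blunt the methoxy advantage without erasing it. The forecaster expected the methoxy member to have the lower barrier, by a gap that the imperfect match would keep in check.

Barriers are counted from the separated molecules; unless something else is named they are given in electronic energy, in the gas phase, at ωB97M-V/def2-TZVP//B3LYP-D3(BJ)/def2-SVP. The blind forecast that the methoxy member would have the lower barrier does not hold: the barrier in electronic energy above the separated molecules at ωB97M-V/def2-TZVP//B3LYP-D3(BJ)/def2-SVP in the gas phase for the methyl member, 12.8 kcal/mol, is lower than that for the methoxy member, 13.9 kcal/mol. On the size of the gap, the blind forecast of 2.0 kcal/mol for the gap by which the methoxy member would lie below the other, both barriers taken in electronic energy above the separated molecules at ωB97M-V/def2-TZVP//B3LYP-D3(BJ)/def2-SVP in the gas phase, came out 3.1 kcal/mol too large. From one member to the other, the barrier in electronic energy above the separated molecules at ωB97M-V/def2-TZVP//B3LYP-D3(BJ)/def2-SVP in the gas phase of the methoxy member lies 1.1 kcal/mol above that of the methyl member.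

Now look inside each transition state. Ask about C6-C9, the bond at the changed atom, and then about its partner, C1-C8. By bond order is meant the Wiberg bond order in the IAO basis, at B3LYP-D3(BJ)/def2-SVP. How far have these two bonds come? The two members are about the same in the mean share of their change in bond order that the two forming bonds have made, the share of its change in bond order that C6-C9 has made and the share of its change in bond order that C1-C8 has made, all at the transition state. And where on the path does the saddle point stand? The transition state is early in both members. Within the methyl member, C6-C9 is further along than C1-C8 at the transition state of the methyl member.

How evenly do the two bonds change? Side by side, the synchronicity at the transition state of the methoxy member, 0.77, is larger than that at the transition state of the methyl member, 0.69.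

Where does the step end? Follow each member on to its product, `CO[C@:6]12[CH:5]=[CH:2][C@H:1](C1)[C@@:8](F)(C=O)[CH2:9]2` and `C[C@@:6]12[CH:5]=[CH:2][C@@H:1](C1)[C@:8](F)(C=O)[CH2:9]2`. In each, C6 carries its group and is bonded to C9, and C8 keeps the fluorine and the aldehyde group. The reaction energy in electronic energy between the separate, relaxed molecules of the two sides at ωB97M-V/def2-TZVP//B3LYP-D3(BJ)/def2-SVP in the gas phase for the methyl member, -31.9 kcal/mol, is lower than that for the methoxy member, -28.9 kcal/mol.

One comparison remains, and you can set it beside the barriers above for yourself. The barrier in electronic energy above the separated molecules at B3LYP-D3(BJ)/def2-SVP in the gas phase for the methyl member, 6.6 kcal/mol, is lower than that for the methoxy member, 8.0 kcal/mol.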